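I begin with what the forecaster could see. It could see the structures, the bonds that change, the level and the medium. It could see no number from the calculation. I start from the same drawing: `O=[S@:9](c1c(F)c(F)c(F)c(F)c1F)[O:2][CH2:5][CH:3]=[CH2:1]>>O=[S@@:9](c1c(F)c(F)c(F)c(F)c1F)([CH2:1][CH:3]=[CH2:5])=[O:2]`

As drawn, from left to right, this step is a [2,3] rearrangement of an allyl sulfinate to an allyl sulfone.

I read the reactant atom by atom. S9 carries the pentafluorophenyl ring, a doubly bound oxygen and O2. O2 joins S9 to C5. C5 stands at one end of the allyl chain, and C3 and C1 share its double bond. Now the product. C1 sits on S9, and S9 carries two doubly bound oxygens. C5 is the methylene end of a double bond to C3. So C1-S9 forms and C5-O2 breaks. C1-C3 drops to a single bond. C3-C5 rises to a double bond. O2-S9 rises to a double bond. At the transition state, S9, O2, C5, C3 and C1 make a ring of five atoms.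

That is all the drawing gives me, so I turn to the forecast. The forecaster reasoned that the two partial bonds would differ in natural length since one would join carbon to sulfur and the other carbon to oxygen. It expected the forming C1-S9 contact to be long. It expected the breaking C5-O2 bond to be clearly stretched. The forecaster argued that a rearrangement of this sort should need heating. It inferred its barrier from that need for heat. The forecaster expected the product to lie below the reactant in energy, which would pull the saddle point toward the reactant side. It concluded that the cyclic geometry should keep the transition state central.

Now the calculation. I look for the saddle point and find it, with a single imaginary frequency of 325i cm-1.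

I take the breaking bond next. The reactant has C5-O2 at 1.44 Å at the reactant end of the path. The optimised saddle point has C5-O2 at 2.09 Å at the transition state. The forecast of 2.05 Å for C5-O2 was 0.04 Å too short, which counts as a hit.

I move to the forming bond. The finished bond stands as C1-S9 at 1.83 Å at the product end of the path. The saddle point holds C1-S9 at 2.54 Å at the transition state. The forecast of 2.45 Å for C1-S9 was 0.09 Å too short, which counts as a hit.

I need an energy now. Energies are given in free energy (low modes after Grimme, 1 atm) at ωB97M-V/def2-TZVP//B3LYP-D3(BJ)/def2-SVP in the gas phase, unless something else is named, and a barrier is counted from the minimum at the reactant end of the path. For the climb, the calculation gives a 34.0 kcal/mol barrier in free energy (low modes after Grimme, 1 atm) above the minimum at the reactant end of the path at ωB97M-V/def2-TZVP//B3LYP-D3(BJ)/def2-SVP in the gas phase. The blind forecast of 28.0 kcal/mol for the barrier in free energy (low modes after Grimme, 1 atm) above the minimum at the reactant end of the path at ωB97M-V/def2-TZVP//B3LYP-D3(BJ)/def2-SVP in the gas phase was 6.0 kcal/mol too low. For the whole step, I note a reaction energy of -9.3 kcal/mol in free energy (low modes after Grimme, 1 atm) between the minima at the two ends of the path at ωB97M-V/def2-TZVP//B3LYP-D3(BJ)/def2-SVP in the gas phase.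

What remains is the look of the saddle point. The bond orders are of Wiberg's kind, in the IAO basis and the charges are IAO charges, at B3LYP-D3(BJ)/def2-SVP. I read S9 along the path, with a charge of 1.27 e on S9 at the reactant end of the path and a charge of 1.47 e on S9 at the transition state. I read O2 the same way, with a charge of -0.57 e on O2 at the reactant end of the path and a charge of -0.75 e on O2 at the transition state.

Now the bonds themselves. The optimised structure has C1-S9 with a bond order of 0.22 and C5-O2 with a bond order of 0.34. Beside them I set C3-C5 with a bond order of 1.44, O2-S9 with a bond order of 1.02 and C1-C3 with a bond order of 1.50.

How far has each drawn bond come? C1-S9 has made 29% of its change in bond order. C5-O2 has made 64% of its change in bond order. At the transition state, C1-S9 is less advanced than C5-O2. The motion at the saddle point tells me the same thing in its own terms: of the stretching of the two forming and breaking bonds in the imaginary mode, C5-O2 makes up 83%. I also note a synchronicity of 0.63 at the transition state. The path has a single stage. The two forming and breaking bonds have made 46% of their change in bond order on average at the transition state. The blind forecast that the transition state would be central holds: the saddle point is central.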